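A: Start with what is drawn. The reactant is `N[C:2](=O)[C:6](=[O:5])[CH:3]=[C:7](N)N`. C2 is the carbon of a primary amide group and is bonded to C6, a ketone carbon that carries O5. C6 is bonded to C3, which bears one hydrogen, and C3 is doubly bonded to C7, which carries two amino groups.

B: And the product?

A: `N[C:2](=O)[C:7](N)(N)[CH:3]=[C:6]=[O:5]`. The amide carbon C2 now sits on C7, next to the two amino groups. C3 is doubly bonded to C6, and C6 keeps its double bond to O5.

B: So one bond is made and one is given up.

A: Yes. C2-C7 forms and C2-C6 breaks. C7-C3 drops to a single bond, and C6-C3 rises to a double bond. The atoms C2, C6, C3 and C7 make up a ring of four at the transition state, and O5 stands outside it.

B: What would one say from the structures alone?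

A: The forecaster reasoned that the amino groups on C7 push electron density through C3 toward C6 and O5. It reasoned that this push loosens C2-C6, so that this bond should give way before C2-C7 closes. The forecaster thought the new bond at C7 the less favourable event. It expected the product to lie above the reactant and the transition state to be late.

B: And the profile?

A: The forecaster argued that such a shift could not run with both bonds changing at once. It expected two stages through a single saddle point. The forecaster judged that lost conjugation and the bridging across C3 should set the height of the barrier.

B: Then walk the path. What are the conventions?

A: On energies, what follows is electronic energy at B3LYP-D3(BJ)/def2-SVP in the gas phase wherever nothing else is named, with each barrier counted from the minimum at the reactant end of the path. On the electronic measures, charges are IAO charges and bond orders are Wiberg bond orders in the IAO basis.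

B: Take a point near the reactant end and look at where C2 stands between its two partners.

A: In the calculation, at 26% of the stretch of the path in which the bonds change the electronic energy at B3LYP-D3(BJ)/def2-SVP in the gas phase is 52.2 kcal/mol above the minimum at the reactant end of the path, with C2-C7 at 2.61 Å (bond order 0.01), C2-C6 at 2.00 Å (0.62).

B: Next I want the same two distances on the product side of the path.

A: There, at 74% of that stretch the energy is 65.0 kcal/mol, with C2-C7 at 2.12 Å (bond order 0.49), C2-C6 at 2.62 Å (0.06).

B: Where does the top lie between those two points?

A: The computed path answers that: the transition state lies at 62% of the stretch of the path in which the bonds change. About its character, the blind forecast that the transition state would be late does not hold: judged by how far the bond changes have come, the transition state is central.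

B: How do the two bonds compare at that saddle point?

A: By bond order, at the transition state, C2-C6 is further along than C2-C7.

B: Does that fix a sequence for the whole path?

A: The blind forecast that C2-C6 would change before C2-C7 along the path has the numbers leaning in its favour: they put C2-C6 ahead, though not by enough on every measure for a firm call.

B: And the number of stages?

A: Regarding the profile, the forecast that the path would run in two stages does not hold: the path has a single stage.

B: How high is the top?

A: The path's own summit corresponds to a barrier of 68.1 kcal/mol in electronic energy above the minimum at the reactant end of the path at B3LYP-D3(BJ)/def2-SVP in the gas phase. A single-point energy on the same geometries yields a barrier of 67.5 kcal/mol in electronic energy above the minimum at the reactant end of the path at ωB97M-V/def2-TZVP//B3LYP-D3(BJ)/def2-SVP in the gas phase.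

B: That leaves the height.

A: For the barrier, the blind forecast of 38.0 kcal/mol for the barrier in electronic energy above the minimum at the reactant end of the path at B3LYP-D3(BJ)/def2-SVP in the gas phase came out 30.1 kcal/mol too low.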